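The question is how far along its path the saddle point of this step lies, and where that places the step among others of its class.

The groups on and next to the reacting atoms can be read off the reaction as drawn: `O=c1o[cH:8][cH:3][cH:6][cH:1]1.Brc1ccc([CH:4]=[CH2:2])cc1>>O=C1O[C@@H:8]2[CH:3]=[CH:6][C@H:1]1[C@@H:4](c1ccc(Br)cc1)[CH2:2]2`. The step drawn here, read from left to right, is a Diels-Alder reaction of a 2-pyrone with an alkene.

In the pyrone `O=c1o[cH:8][cH:3][cH:6][cH:1]1`, the ring runs from the carbonyl carbon through the ring oxygen to C8, then on through C3 and C6 to C1, and back to the carbonyl carbon. The four carbons C8, C3, C6 and C1 form a stretch of the ring with C8 and C1 as its terminal atoms. C8 carries the ring oxygen and one hydrogen. C1 carries the carbonyl carbon and one hydrogen. C3 and C6 stand between them, each with one hydrogen and no other group. One terminal atom of the stretch is therefore attached to oxygen, and the other to the carbonyl group.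

The alkene `Brc1ccc([CH:4]=[CH2:2])cc1` has C4 as its inner vinyl carbon, bearing one hydrogen and a phenyl ring with bromine para to the point of attachment. C2 is the methylene end, with two hydrogens and no other group. Bromine is bonded to a carbon of the phenyl ring, and no reacting atom carries it directly.

Two bonds form between the two molecules. C1-C4 forms and joins the carbon beside the carbonyl group to the aryl-bearing carbon of the alkene. C8-C2 forms and joins the oxygen-bearing carbon of the pyrone to the methylene end. Within the pyrone, C1-C6 drops to a single bond, C3-C8 drops to a single bond, and C6-C3 rises to a double bond. In the alkene, C4-C2 drops to a single bond.

The product `O=C1O[C@@H:8]2[CH:3]=[CH:6][C@H:1]1[C@@H:4](c1ccc(Br)cc1)[CH2:2]2` is a bridged bicyclic structure with C8 and C1 as its bridgeheads. Three bridges of two atoms each span them: the ring oxygen with the carbonyl carbon, C3 with C6, and C2 with C4. C8 now carries the ring oxygen, C3, C2 and one hydrogen. C1 carries the carbonyl carbon, C6, C4 and one hydrogen. C4 keeps the bromine-bearing phenyl ring, and C2 is a methylene group between C8 and C4. C8, C1 and C4 are drawn as stereocentres.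

How far a bond has come means the share that it has made of its change in Wiberg bond order between the path's two ends; energies are electronic, at B3LYP-D3(BJ)/def2-SVP, in the gas phase, counted from the complex of the two partners. This step's barrier is 21.0 kcal/mol and its reaction energy -15.7 kcal/mol. The saddle point has C1-C4 at 2.50 Å (bond order 0.25) and C8-C2 at 1.99 Å (bond order 0.51). On the mean the two forming bonds have come 39% of their way at the saddle point; the 181 steps of its class computed alike show a median of 40%, eight of ten between 37% and 43%: this step lies inside that span. Of these steps the half with a reaction energy of -14.4 kcal/mol or under has its saddle points at a median of 40%, the other half at 41%: within a point of each other: in this class the two halves do not part; this step is of the more downhill half. Its class beside two others computed alike, in the order of their median reaction energies; each gives that median and the median of how far the bonds have come at the saddle points: 292 steps of the kind a 1,3-dipolar cycloaddition of a nitrile imine to an alkene: -56.1 kcal/mol, 23%; this step's own class, 181 steps: -14.4 kcal/mol, 40%; 328 steps of the kind a loss of dinitrogen from a 2,5-disubstituted tetrazole to a nitrile imine: +20.2 kcal/mol, 68%. Within 3 points of the median of this step's class: there lie eight of ten or more of its steps, and so much a next step of the class has to allow for. With the geometries unchanged, a better level, ωB97M-V/def2-TZVP, gives this step a reaction energy of -22.9 kcal/mol. At ωB97M-V/def2-TZVP the median reaction energy for this step's class would be about -21 kcal/mol in place of -14.4 kcal/mol.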